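Read `C[C:3](=[CH2:1])[O:6][CH2:8]/[CH:2]=[CH:9]/C1CC1` as drawn. C3 carries a methyl group, the methylene end C1 and the ether oxygen O6. O6 is tied to the methylene carbon C8, which is joined to the alkene C2 and C9, and C9 bears a cyclopropyl ring. To reach `C[C:3]([CH2:1][C@@H:9](C1CC1)[CH:2]=[CH2:8])=[O:6]`, C1-C9 forms and O6-C8 breaks. C3-O6 rises to a double bond and C8-C2 rises to a double bond, while C1-C3 drops to a single bond and C2-C9 drops to a single bond. The reacting atoms form a ring of six atoms at the transition state, a chair.

The forecaster reasoned that the methyl group on C3 would feed electron density toward the developing carbonyl and would turn the product into a ketone. It reasoned that this should ease the climb and should add to the energy released. The forecaster thought that the cyclopropyl group on C9 would cost something at the new bond, and it thought that the same group would steady positive character on the allyl part, so that the two effects should cancel. The forecaster argued that trading a carbon-oxygen single bond and a carbon-carbon double bond for a carbon-oxygen double bond and a carbon-carbon single bond should release plenty of energy.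

For the energies, the level is ωB97M-V/def2-TZVP//B3LYP-D3(BJ)/def2-SVP in the gas phase and the energies are given in electronic energy, unless something else is named; a barrier is counted from the reactant at its lowest located minimum. The calculation gives a 32.3 kcal/mol barrier in electronic energy above the reactant at its lowest located minimum at ωB97M-V/def2-TZVP//B3LYP-D3(BJ)/def2-SVP in the gas phase. On the height of the climb, the blind forecast of 26.0 kcal/mol for the barrier in electronic energy above the reactant at its lowest located minimum at ωB97M-V/def2-TZVP//B3LYP-D3(BJ)/def2-SVP in the gas phase came out 6.3 kcal/mol too low.

Now the kind of energy changes, one correction at a time. With vibrations included, going from electronic energy to electronic energy with zero-point energy at B3LYP-D3(BJ)/def2-SVP in the gas phase lowers the barrier, counted from the reactant at its lowest located minimum, by 1.4 kcal/mol. Going from electronic energy to enthalpy at B3LYP-D3(BJ)/def2-SVP in the gas phase lowers the barrier, counted from the reactant at its lowest located minimum, by 1.8 kcal/mol. The saddle point then shows a 32.2 kcal/mol barrier in free energy (harmonic, 1 atm) above the reactant at its lowest located minimum at ωB97M-V/def2-TZVP//B3LYP-D3(BJ)/def2-SVP in the gas phase. The treatment of low modes after Grimme places each vibration's entropy between that of a harmonic oscillator and that of a free rotor, closer to the rotor the softer the vibration is, while zero-point energy and enthalpy stay harmonic. Handled that way, the result is a 31.6 kcal/mol barrier in free energy (low modes after Grimme, 1 atm) above the reactant at its lowest located minimum at ωB97M-V/def2-TZVP//B3LYP-D3(BJ)/def2-SVP in the gas phase. At the other standard state the harmonic treatment yields a 32.2 kcal/mol barrier in free energy (harmonic, 1 M) above the reactant at its lowest located minimum at ωB97M-V/def2-TZVP//B3LYP-D3(BJ)/def2-SVP in the gas phase.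

From where is the count taken? A second starting point is available, and from it the computed path has a 28.7 kcal/mol barrier in electronic energy above the minimum at the reactant end of the path at ωB97M-V/def2-TZVP//B3LYP-D3(BJ)/def2-SVP in the gas phase.

Across the whole step the computation finds a reaction energy of -17.5 kcal/mol in electronic energy between the separate, relaxed molecules of the two sides at ωB97M-V/def2-TZVP//B3LYP-D3(BJ)/def2-SVP in the gas phase. The blind forecast of -22.0 kcal/mol for the reaction energy in electronic energy between the separate, relaxed molecules of the two sides at ωB97M-V/def2-TZVP//B3LYP-D3(BJ)/def2-SVP in the gas phase came out 4.5 kcal/mol too low.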